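The opening thought on seeing `C[C@H:1]([CH2:4][CH:6]=[CH2:3])[C:8](Cl)=[CH2:9]>>C/[CH:1]=[C:8](\Cl)[CH2:9][CH2:3][CH:6]=[CH2:4]` goes to the six carbons of the chain C3, C6, C4, C1, C8 and C9. The step drawn here, read from left to right, is a Cope rearrangement. In the reactant C3 and C6 share one double bond and C8 and C9 share the other, with the single bond C4-C1 lying between them. C1 carries a methyl group and C8 carries a chlorine. C3-C9 forms and C4-C1 breaks, while C3-C6 and C8-C9 each drop to a single bond and C6-C4 and C1-C8 each rise to a double bond. In the product the methyl group and the chlorine both stand on the double bond C1-C8.

The forecaster reasoned that the six carbons would form a cyclic array. It reasoned that the methyl group on C1 would weaken the breaking bond C4-C1. That group should stabilise partial radical or cationic character at its end of the array. The forecaster judged that the chlorine on C8 would add little beyond an inductive pull. The barrier should therefore sit below that of an unsubstituted hexadiene, and the forecaster put a figure on it from that comparison. For the geometry, the forecaster expected C4-C1 to stand somewhat longer than C3-C9 at the transition state, since it reasoned that the weakened bond would stretch and that the unsubstituted methylene ends C3 and C9 would approach closely. The forecaster reasoned that the substituents would stabilise the product more than the reactant, and it judged the step to be downhill. It reasoned that this would pull the transition state slightly toward the reactant side. Both lengths should stay near the symmetric values, and the forecaster concluded that the transition state would be central.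

For the energy of the step, what follows is electronic energy at ωB97M-V/def2-TZVP on geometries from B3LYP-D3(BJ)/def2-SVP in the gas phase, with each barrier counted from the reactant at its lowest located minimum, wherever nothing else is named. The calculation gives a 35.8 kcal/mol barrier above the reactant at its lowest located minimum, in electronic energy at ωB97M-V/def2-TZVP//B3LYP-D3(BJ)/def2-SVP in the gas phase. The blind forecast of 31.0 kcal/mol for the barrier in electronic energy above the reactant at its lowest located minimum at ωB97M-V/def2-TZVP//B3LYP-D3(BJ)/def2-SVP in the gas phase lies 4.8 kcal/mol under the calculated value.

The geometry comes next. The reacting atoms form a ring of six atoms at the transition state, and its shape is the chair. For the new bond, the path ends with C3-C9 at 1.54 Å at the product end of the path, and the optimised saddle structure has C3-C9 at 2.06 Å at the transition state. The forecast of 1.97 Å for C3-C9 is 0.09 Å shorter than the calculated value and counts as a hit. For the breaking bond, the path starts from C4-C1 at 1.55 Å at the reactant end of the path, and the saddle structure has C4-C1 at 2.03 Å at the transition state. The forecast of 2.08 Å for C4-C1 is 0.05 Å longer than the calculated value and counts as a hit. Set side by side, C3-C9 at the transition state, 2.06 Å, and C4-C1, 2.03 Å, are about the same.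

The motion across the saddle involves both of these bonds. This structure carries a single imaginary frequency of 568i cm-1. In that motion, of the stretching of the two forming and breaking bonds in the imaginary mode, C3-C9 makes up 48%, and of the stretching of the two forming and breaking bonds in the imaginary mode, C4-C1 makes up 52%. Along the path the bonds change in one stage.

What remains is the look of the transition state, and for that question charges are IAO charges and bond orders are Wiberg bond orders in the IAO basis, at B3LYP-D3(BJ)/def2-SVP. The two bonds that form and break appear in the calculation as C3-C9 with a bond order of 0.48 at the transition state and C4-C1 with a bond order of 0.50. The ring also holds C3-C6 with a bond order of 1.44 and C8-C9 with a bond order of 1.42. Its remaining two bonds are C6-C4 with a bond order of 1.42 and C1-C8 with a bond order of 1.36. Measured along the change, C3-C9 has covered 49% of the way to its product bond order, and C4-C1 has covered 49% of the way to its product bond order. Across the pair, on average the two forming and breaking bonds stand at 49% of their change in bond order, with a synchronicity of 1.00 at the transition state. The blind forecast that the transition state would be central holds: this is a central transition state.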